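Student: When two molecules of `O=C=CCl` join to give `O=[C:4]1[C@H:6](Cl)[C:3](=O)[C@H:1]1Cl`, which number do I quote as the barrier?

Tutor: Let us begin with the drawings. In the first molecule, C3 carries an oxygen and is doubly bonded to C6, which carries a chlorine and a hydrogen. In the second molecule, C4 and C1 repeat this arrangement, with the oxygen on C4 and the chlorine and hydrogen on C1. The product as drawn has a four-membered carbon ring. That ring runs C3, C6, C4, C1, with an oxygen on C3 and on C4 and a chlorine on C6 and on C1. Two bonds form: C6-C4 forms and C3-C1 forms. Meanwhile C6-C3 drops to a single bond, and C1-C4 drops to a single bond.

So how high is the saddle point between the separated molecules and this ring? And how many numbers can that one saddle point carry?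

We need a convention before we can answer. Energies are given in electronic energy at ωB97M-V/def2-TZVP//B3LYP-D3(BJ)/def2-SVP in the gas phase, unless something else is named, and a barrier is counted from the separated molecules. On that footing, the calculation gives a barrier in electronic energy above the separated molecules at ωB97M-V/def2-TZVP//B3LYP-D3(BJ)/def2-SVP in the gas phase that comes to 15.5 kcal/mol.

Now take the kinds of energy one at a time. With zero-point energy counted in, the saddle point stands at a barrier in electronic energy with zero-point energy above the separated molecules at ωB97M-V/def2-TZVP//B3LYP-D3(BJ)/def2-SVP in the gas phase that comes to 16.6 kcal/mol. The same correction can also be read at the geometry level: going from electronic energy to electronic energy with zero-point energy at B3LYP-D3(BJ)/def2-SVP in the gas phase raises the barrier, counted from the separated molecules, by 1.1 kcal/mol.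

Enthalpy comes next, and here the calculation places a barrier in enthalpy above the separated molecules at ωB97M-V/def2-TZVP//B3LYP-D3(BJ)/def2-SVP in the gas phase that comes to 16.1 kcal/mol. Seen as a shift, going from electronic energy to enthalpy at B3LYP-D3(BJ)/def2-SVP in the gas phase moves the barrier, counted from the separated molecules, by 0.6 kcal/mol, which counts as about the same.

In the harmonic treatment, the computed value is a barrier in free energy (harmonic, 1 atm) above the separated molecules at ωB97M-V/def2-TZVP//B3LYP-D3(BJ)/def2-SVP in the gas phase that comes to 28.4 kcal/mol. As a shift, going from electronic energy to free energy (harmonic, 1 atm) at B3LYP-D3(BJ)/def2-SVP in the gas phase raises the barrier, counted from the separated molecules, by 12.9 kcal/mol.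

The free energy of activation is the gap in free energy between the transition state and the separated molecules, the quantity that enters the rate constant of a step.

What about the low modes? Treated after Grimme, they give a barrier in free energy (low modes after Grimme, 1 atm) above the separated molecules at ωB97M-V/def2-TZVP//B3LYP-D3(BJ)/def2-SVP in the gas phase that comes to 29.0 kcal/mol. The matching shift reads like this: going from electronic energy to free energy (low modes after Grimme, 1 atm) at B3LYP-D3(BJ)/def2-SVP in the gas phase raises the barrier, counted from the separated molecules, by 13.5 kcal/mol.

The standard state is the remaining choice. Harmonic modes with this other standard state give a barrier in free energy (harmonic, 1 M) above the separated molecules at ωB97M-V/def2-TZVP//B3LYP-D3(BJ)/def2-SVP in the gas phase that comes to 26.5 kcal/mol. With the low modes after Grimme and that same standard state, the saddle point stands at a barrier in free energy (low modes after Grimme, 1 M) above the separated molecules at ωB97M-V/def2-TZVP//B3LYP-D3(BJ)/def2-SVP in the gas phase that comes to 27.1 kcal/mol.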